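Which bonds have to be made and which broken is read from the labelled reaction, `CC(C)C[C:10](=[O:2])[CH:3]=[C:4]=[O:1].[CH2:5]=[O:7]>>CC(C)C[C:10]1=[CH:3][C:4](=[O:1])[O:7][CH2:5][O:2]1`. As drawn, from left to right, this step is a [4+2] cycloaddition of an alpha-oxoketene with a carbonyl compound to a 1,3-dioxin-4-one.

Two bonds form, O2-C5 and C4-O7, and each joins one molecule to the other. The larger partner, `CC(C)C[C:10](=[O:2])[CH:3]=[C:4]=[O:1]`, holds a ketene unit: C3, with one hydrogen, is doubly bonded to C4, and C4 is doubly bonded to O1. C3 is singly bonded to the ketone carbon C10, which bears O2 and an isobutyl group. The other partner, `[CH2:5]=[O:7]`, is formaldehyde: C5, a methylene carbon with two hydrogens, is doubly bonded to O7. The product, `CC(C)C[C:10]1=[CH:3][C:4](=[O:1])[O:7][CH2:5][O:2]1`, is a six-membered ring with two oxygen atoms in it. Its ring atoms, in sequence, are O2, C5, O7, C4, C3 and C10. C5 now stands between the two ring oxygens, and O1 lies outside the ring as the carbonyl oxygen on C4. Nothing is severed outright: C10-O2 drops to a single bond, C3-C4 drops to a single bond and C5-O7 drops to a single bond, while C10-C3 rises to a double bond.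

Reaction energies are differences between the separate, relaxed molecules of the two sides; the two levels differ in how the energy is computed, not in the structures: the geometries are those of B3LYP-D3(BJ)/def2-SVP; the comparison is of electronic energies in the gas phase. This step's reaction energy reads -33.1 kcal/mol at B3LYP/def2-SVP and -37.1 kcal/mol at B3LYP-D3(BJ)/def2-SVP: the reaction energy shifts by -4.0 kcal/mol. In this class, with 473 steps counted, shifts run from -7.6 kcal/mol to -4.3 kcal/mol in eight cases of ten, with a median of -6.1 kcal/mol; among those counted, this step lies over that span. With a further step of this class in hand, take 6.1 kcal/mol off the value at B3LYP/def2-SVP, and the result estimates that step's reaction energy at B3LYP-D3(BJ)/def2-SVP, usually to within 1.8 kcal/mol (how far that span reaches from its median); it is the shift's spread that the margin measures: how near either level comes to the true value is another matter. On this step: -33.1 kcal/mol less 6.1 kcal/mol gives -39.2 kcal/mol; at B3LYP-D3(BJ)/def2-SVP the calculation gives -37.1 kcal/mol, a gap of 2.1 kcal/mol, outside the margin.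

How often such an estimate holds was counted on some computed cases of the class; for further cases it may hold less often.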